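Student: How high is the barrier for this rearrangement through the boat, and what does the transition state look like?

Let me begin with what a forecaster had in hand before any number was there. It saw the two structures, `N#Cc1cccc([C:1]([CH2:5][O:3][CH:2]=[CH2:4])=[CH2:8])c1` going to `N#Cc1cccc([C:1](=[CH2:5])[CH2:8][CH2:4][CH:2]=[O:3])c1`, the list of bonds that change, the method, and the word boat for the ring of six reacting atoms. It saw no energy, no distance and no bond order.

Read the structures yourself before we go on. O3 links the allylic methylene C5 to the vinyl carbon C2, and C2 carries the terminal methylene C4. C1 bears the aryl ring with its cyano group, and it carries the other terminal methylene, C8. O3-C5 breaks. C4-C8 forms. C2-O3 rises to a double bond, which is the aldehyde of the product. C5-C1 rises to a double bond as well. C4-C2 drops to a single bond, and C1-C8 drops to a single bond.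

Now the reasoning from the structures alone. The forecaster reasoned that a boat would cost more than a chair because the two fragments would lie eclipsed over one another. It thought that the aryl group on C1 might ease the barrier slightly, and it judged that the cyano group should matter hardly at all because of its distance from the reacting atoms. On the geometry, the forecaster expected the forming carbon-carbon contact to be long. It expected the breaking carbon-oxygen bond to be stretched and still partly bonded. The forecaster pictured both bonds about midway through their change, so it guessed a central transition state.

On to the geometry of the saddle point. The optimised structure has C4-C8 at 2.37 Å at the transition state, against C4-C8 at 1.54 Å at the product end of the path. For this contact, the blind forecast of 2.30 Å for C4-C8 at the transition state is 0.07 Å shorter than the calculated value and counts as a hit. The bond to oxygen comes next: the path starts with O3-C5 at 1.42 Å at the reactant end of the path, and the saddle point shows O3-C5 at 1.93 Å at the transition state. The forecast of 1.95 Å for O3-C5 is 0.02 Å longer than the calculated value and counts as a hit. The motion across the saddle point belongs to a single imaginary frequency of 448i cm-1, in which O3-C5 makes up 52% of the stretching of the two forming and breaking bonds in the imaginary mode.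

For the height of the climb a convention is needed: what follows is electronic energy at PBE0-D3(BJ)/def2-SVP on geometries from B3LYP-D3(BJ)/def2-SVP in the gas phase wherever nothing else is named, with each barrier counted from the reactant at its lowest located minimum. The whole change comes with a reaction energy of -18.9 kcal/mol in electronic energy between the separate, relaxed molecules of the two sides at PBE0-D3(BJ)/def2-SVP//B3LYP-D3(BJ)/def2-SVP in the gas phase. The calculation finds a barrier in electronic energy above the reactant at its lowest located minimum at PBE0-D3(BJ)/def2-SVP//B3LYP-D3(BJ)/def2-SVP in the gas phase that comes to 32.2 kcal/mol. As to that height, the blind forecast of 31.0 kcal/mol for the barrier in electronic energy above the reactant at its lowest located minimum at PBE0-D3(BJ)/def2-SVP//B3LYP-D3(BJ)/def2-SVP in the gas phase lies 1.2 kcal/mol under the calculated value and counts as a hit.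

What remains is how far the bonds have come at the top. A word on terms: by bond order is meant the Wiberg bond order in the IAO basis, by charge the IAO charge, at B3LYP-D3(BJ)/def2-SVP. In these terms the saddle point carries a C4-C8 bond order of 0.32 at the transition state and an O3-C5 bond order of 0.42. Expressed as progress, C4-C8 stands at 32% of its change in bond order, while O3-C5 stands at 55% of its change in bond order. The four bonds of the frame show a C2-O3 bond order of 1.40, a C5-C1 bond order of 1.35 and a C4-C2 bond order of 1.51, along with a C1-C8 bond order of 1.48. Over the pair that forms and breaks, the two forming and breaking bonds have made 44% of their change in bond order on average. On the place of the saddle point along the path, the blind forecast that the transition state would be central holds: this is a central transition state.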